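`[H]/N=[C:3](/N)[N+:1](O)(C=C)[O-:2]`

The reacting nitrogen N1 carries a hydroxyl group and a vinyl group besides O2 and C3, and C3 carries an imino group and an amino group: `[H]/N=[C:3](/N)[N+:1](O)(C=C)[O-:2]>>[H]/N=[C:3](/N)[O:2][N:1](O)C=C`. In this step, as in every member of its class, a carbon-oxygen bond forms and a carbon-nitrogen bond breaks; the members are steps that start from one molecule, all from a public data set and recomputed here. In the steps of one class the same bonds change and the same ones share an atom; the members have at most 10 non-hydrogen atoms.

The reactant is an amine oxide with four substituents on N1. The formal positive charge stands on N1, and the formal negative charge stands on O2, which is singly bonded to N1. C3 has three nitrogen neighbours: N1, the amino nitrogen and the imino nitrogen, the last joined to it by a double bond. O2 and C3 are both bonded to N1, so the new bond joins two atoms attached to the same nitrogen. In this step C3 moves from N1 to O2: C3-O2 forms and N1-C3 breaks. At the saddle point the reacting atoms N1, O2 and C3 form a ring of three atoms. What is new in the product is the C3-O2 bond, which makes O2 the link between C3 and N1. C3 now bears O2 with its two nitrogen groups, N1 is a neutral nitrogen with three substituents, and O2 is a neutral oxygen with two bonds.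

On geometries from B3LYP-D3(BJ)/def2-SVP throughout: electronic energies in the gas phase, with barriers from the minimum at the reactant end of the path. +0.5 kcal/mol: by so much this step's barrier moves from B3LYP/def2-SVP, 26.6 kcal/mol, to B3LYP-D3(BJ)/def2-SVP, 27.1 kcal/mol. Its class, 145 steps computed alike, has a median of +0.8 kcal/mol for that change, with eight of ten from +0.2 kcal/mol to +1.2 kcal/mol: this step lies inside that span. In eight of ten or more of these steps the class's median, added to the barrier at B3LYP/def2-SVP, gave the barrier at B3LYP-D3(BJ)/def2-SVP to within 0.6 kcal/mol: on a next step of the class computed alike allow for that much. Two distances for this step: 0.5 kcal/mol between its barriers at B3LYP/def2-SVP and at B3LYP-D3(BJ)/def2-SVP as they stand, 0.3 kcal/mol once the median is added (27.4 kcal/mol): the latter is within the allowance. This step is itself among the 145 steps counted.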